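`C[SiH:6](C)[C:9](c1cccc([N+](=O)[O-])c1)=[O:2]`

Si6 carries two methyl groups and one hydrogen, and it is bonded to the carbonyl carbon C9. C9 also bears an aryl ring with a nitro group in the meta position, and its double bond goes to O2.

The reaction as drawn is `C[SiH:6](C)[C:9](c1cccc([N+](=O)[O-])c1)=[O:2]>>C[SiH:6](C)[O:2][C:9]c1cccc([N+](=O)[O-])c1`.

As drawn, from left to right, this step is a 1,2-shift of silicon from carbon to oxygen in an acylsilane.

What must change? Si6-O2 forms, Si6-C9 breaks and C9-O2 drops to a single bond. C9 is left with two bonds, one to O2 and one to the ring.

What should this cost? The forecaster reasoned that the new silicon-oxygen bond would be stronger than the silicon-carbon bond lost. It argued that this gain would pay for much of the cost of giving up the carbonyl pi bond. The forecaster judged that trading a closed-shell ketone for a carbene would still be costly, so the step should be uphill. It reasoned that the meta nitro group would have a modest effect. The forecaster expected a barrier above the reaction energy because it pictured a costly bridge of silicon between C9 and O2.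

How high is the climb? The setting, unless another is named: electronic energy, ωB97M-V/def2-TZVP//B3LYP-D3(BJ)/def2-SVP, the gas phase, with a barrier measured from the reactant at its lowest located minimum. The calculation finds a barrier that comes to 30.3 kcal/mol in electronic energy above the reactant at its lowest located minimum at ωB97M-V/def2-TZVP//B3LYP-D3(BJ)/def2-SVP in the gas phase. Concerning this climb, the blind forecast of 28.0 kcal/mol for the barrier in electronic energy above the reactant at its lowest located minimum at ωB97M-V/def2-TZVP//B3LYP-D3(BJ)/def2-SVP in the gas phase lies 2.3 kcal/mol under the calculated value.

What do the vibrations do to that figure? Zero-point energy brings a barrier that comes to 29.3 kcal/mol in electronic energy with zero-point energy above the reactant at its lowest located minimum at ωB97M-V/def2-TZVP//B3LYP-D3(BJ)/def2-SVP in the gas phase. Enthalpy brings a barrier that comes to 28.9 kcal/mol in enthalpy above the reactant at its lowest located minimum at ωB97M-V/def2-TZVP//B3LYP-D3(BJ)/def2-SVP in the gas phase. Next comes a barrier that comes to 30.0 kcal/mol in free energy (harmonic, 1 atm) above the reactant at its lowest located minimum at ωB97M-V/def2-TZVP//B3LYP-D3(BJ)/def2-SVP in the gas phase. The other standard state gives a barrier that comes to 30.0 kcal/mol in free energy (harmonic, 1 M) above the reactant at its lowest located minimum at ωB97M-V/def2-TZVP//B3LYP-D3(BJ)/def2-SVP in the gas phase.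

What of the soft vibrations? The treatment of low modes after Grimme gives each vibration an entropy between that of a harmonic oscillator and that of a free rotor, closer to the rotor the softer the vibration, while zero-point energy and enthalpy stay harmonic. This treatment yields a barrier that comes to 29.7 kcal/mol in free energy (low modes after Grimme, 1 atm) above the reactant at its lowest located minimum at ωB97M-V/def2-TZVP//B3LYP-D3(BJ)/def2-SVP in the gas phase. With the other standard state, the result is a barrier that comes to 29.7 kcal/mol in free energy (low modes after Grimme, 1 M) above the reactant at its lowest located minimum at ωB97M-V/def2-TZVP//B3LYP-D3(BJ)/def2-SVP in the gas phase.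

What does the method do, with the structures left as they are? On the geometries optimised at B3LYP-D3(BJ)/def2-SVP, the saddle point's and those of the minima on both sides, the barrier in electronic energy above the reactant at its lowest located minimum in the gas phase comes to 37.3 kcal/mol at B3LYP-D3(BJ)/def2-SVP, 33.1 kcal/mol at B3LYP/6-31G(d), 32.6 kcal/mol at M06-2X/6-31G(d), 33.3 kcal/mol at ωB97X-D/def2-TZVP and 30.3 kcal/mol at ωB97M-V/def2-TZVP.

Measured pair by pair, from B3LYP-D3(BJ)/def2-SVP to B3LYP/6-31G(d)//B3LYP-D3(BJ)/def2-SVP the barrier, counted from the reactant at its lowest located minimum, falls by 4.2 kcal/mol; both barriers are in electronic energy in the gas phase. Next, from B3LYP-D3(BJ)/def2-SVP to M06-2X/6-31G(d)//B3LYP-D3(BJ)/def2-SVP the barrier, counted from the reactant at its lowest located minimum, falls by 4.7 kcal/mol; both barriers are in electronic energy in the gas phase. The third pair is this: from B3LYP-D3(BJ)/def2-SVP to ωB97X-D/def2-TZVP//B3LYP-D3(BJ)/def2-SVP the barrier, counted from the reactant at its lowest located minimum, falls by 4.0 kcal/mol; both barriers are in electronic energy in the gas phase.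

Where does the step lead? The step has a 24.3 kcal/mol reaction energy in electronic energy between the minima at the two ends of the path at ωB97M-V/def2-TZVP//B3LYP-D3(BJ)/def2-SVP in the gas phase. The path shows a 30.9 kcal/mol reaction energy in electronic energy between the minima at the two ends of the path at B3LYP-D3(BJ)/def2-SVP in the gas phase. The two ends carry a 24.3 kcal/mol reaction energy in electronic energy between the reactant and the product, each at its lowest located minimum at ωB97M-V/def2-TZVP//B3LYP-D3(BJ)/def2-SVP in the gas phase. The blind forecast of 17.0 kcal/mol for the reaction energy in electronic energy between the reactant and the product, each at its lowest located minimum at ωB97M-V/def2-TZVP//B3LYP-D3(BJ)/def2-SVP in the gas phase lies 7.3 kcal/mol under the calculated value.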